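Start with what hangs on the reacting atoms. In `[CH:4]#[N+:5][S-:9].C[C:6](C)=[N:2]C(F)(F)F>>C[C:6]1(C)[CH:4]=[N:5][S:9][N:2]1C(F)(F)F`, C4 carries one hydrogen and a triple bond to N5, which bears a formal positive charge, and N5 is joined to S9, which bears a formal negative charge. On the other molecule, C6 carries two methyl groups and is double-bonded to N2, and N2 carries a trifluoromethyl group. Two bonds form, C4-C6 and S9-N2. C6-N2 drops to a single bond, and C4-N5 is drawn double on the product side. The product is a five-membered ring. As drawn, from left to right, this step is a 1,3-dipolar cycloaddition of a nitrile sulfide to an imine. This way round is computed here as a rival to the other one; whether partners of these two kinds take it in an experiment is not said here.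

How high is the climb to the saddle point? What happens to that number when the kind of energy changes, and when the method changes? Where does the step end?

Energies are given in electronic energy at ωB97M-V/def2-TZVP//B3LYP-D3(BJ)/def2-SVP in the gas phase, unless something else is named, and a barrier is counted from the separated molecules. The calculation gives the step a barrier of 17.0 kcal/mol in electronic energy above the separated molecules at ωB97M-V/def2-TZVP//B3LYP-D3(BJ)/def2-SVP in the gas phase.

Zero-point energy comes next, and with it the step shows a barrier of 18.6 kcal/mol in electronic energy with zero-point energy above the separated molecules at ωB97M-V/def2-TZVP//B3LYP-D3(BJ)/def2-SVP in the gas phase. Going from electronic energy to electronic energy with zero-point energy at B3LYP-D3(BJ)/def2-SVP in the gas phase raises the barrier, counted from the separated molecules, by 1.6 kcal/mol.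

Enthalpy is the next kind to look at. The enthalpy of activation is the difference in enthalpy between the saddle point and the separated starting molecules. Here the step has a barrier of 17.4 kcal/mol in enthalpy above the separated molecules at ωB97M-V/def2-TZVP//B3LYP-D3(BJ)/def2-SVP in the gas phase. Going from electronic energy to enthalpy at B3LYP-D3(BJ)/def2-SVP in the gas phase moves the barrier, counted from the separated molecules, by 0.4 kcal/mol, which counts as about the same.

Free energy brings in two further choices, the treatment of low modes and the standard state. Under the harmonic treatment the step has a barrier of 30.7 kcal/mol in free energy (harmonic, 1 atm) above the separated molecules at ωB97M-V/def2-TZVP//B3LYP-D3(BJ)/def2-SVP in the gas phase, and with the low modes after Grimme it has a barrier of 30.8 kcal/mol in free energy (low modes after Grimme, 1 atm) above the separated molecules at ωB97M-V/def2-TZVP//B3LYP-D3(BJ)/def2-SVP in the gas phase. The other standard state gives a barrier of 28.8 kcal/mol in free energy (harmonic, 1 M) above the separated molecules at ωB97M-V/def2-TZVP//B3LYP-D3(BJ)/def2-SVP in the gas phase and a barrier of 28.9 kcal/mol in free energy (low modes after Grimme, 1 M) above the separated molecules at ωB97M-V/def2-TZVP//B3LYP-D3(BJ)/def2-SVP in the gas phase.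

Now keep the structures and change the method. With the saddle point and the minima on both sides kept as optimised at B3LYP-D3(BJ)/def2-SVP, the barrier in electronic energy above the separated molecules in the gas phase comes to 11.2 kcal/mol at B3LYP-D3(BJ)/def2-SVP, 19.5 kcal/mol at B3LYP/6-31G(d), 14.8 kcal/mol at B3LYP-D3(BJ)/def2-TZVP and 17.0 kcal/mol at ωB97M-V/def2-TZVP. Taken one at a time, in electronic energy in the gas phase, the change from B3LYP-D3(BJ)/def2-SVP to B3LYP/6-31G(d)//B3LYP-D3(BJ)/def2-SVP raises the barrier, counted from the separated molecules, by 8.3 kcal/mol, and in electronic energy in the gas phase, the change from B3LYP-D3(BJ)/def2-SVP to B3LYP-D3(BJ)/def2-TZVP//B3LYP-D3(BJ)/def2-SVP raises the barrier, counted from the separated molecules, by 3.6 kcal/mol.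

Solvent is the last thing varied. Going from the gas phase to a conductor-like polarizable continuum model of acetonitrile at B3LYP-D3(BJ)/def2-SVP, in electronic energy, raises the barrier, counted from the separated molecules, by 3.5 kcal/mol, and going from the gas phase to the SMD (solvation model based on density) continuum model of acetonitrile at B3LYP-D3(BJ)/def2-SVP, in electronic energy, raises the barrier, counted from the separated molecules, by 3.3 kcal/mol. Turning to the other solvent, going from the gas phase to a conductor-like polarizable continuum model of toluene at B3LYP-D3(BJ)/def2-SVP, in electronic energy, raises the barrier, counted from the separated molecules, by 1.9 kcal/mol, and going from the gas phase to the SMD (solvation model based on density) continuum model of toluene at B3LYP-D3(BJ)/def2-SVP, in electronic energy, raises the barrier, counted from the separated molecules, by 2.1 kcal/mol.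

That leaves the end of the path. The step has a reaction energy in electronic energy between the minima at the two ends of the path at ωB97M-V/def2-TZVP//B3LYP-D3(BJ)/def2-SVP in the gas phase that comes to -27.5 kcal/mol. The step shows a reaction energy in electronic energy between the minima at the two ends of the path at B3LYP-D3(BJ)/def2-SVP in the gas phase that comes to -17.3 kcal/mol.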